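`CC(C)O[C@H](C)[CH:3]=[O+:8][BH-:1](C)C`

The bond to make is H1-C3 and the bond to break is B1-H1, in `CC(C)O[C@H](C)[CH:3]=[O+:8][BH-:1](C)C>>CC(C)O[C@H](C)[CH2:3][O:8][B:1](C)C`. The step drawn here, read from left to right, is a hydride shift from boron to carbon in the Lewis adduct of a borane and a carbonyl compound. The reactant is built from dimethylborane and an aldehyde. B1 carries two methyl groups, H1 and O8, and it bears the formal negative charge as drawn. O8 stands between B1 and C3 and bears the formal positive charge. C3 carries one hydrogen of its own and a double bond to O8. Its remaining neighbour is a stereocentre that bears a methyl group, a hydrogen and an isopropoxy oxygen. In the product, C3 is a methylene carbon with the former H1 as its second hydrogen, and C3-O8 drops to a single bond. B1 has three neighbours, the two methyl groups and O8, and neither B1 nor O8 bears a formal charge. The product is a dimethylborinic ester of an alcohol, with O8 as the ester oxygen. No structure was relaxed in a solvent model: each such model acts on the gas-phase geometries as they are; barriers are heights above the reactant at its lowest located minimum; every barrier here is an electronic energy at B3LYP-D3(BJ)/def2-SVP. This step's barrier stands at 13.0 kcal/mol in the gas phase and at 15.5 kcal/mol in a conductor-like polarizable continuum model of acetonitrile: a change of +2.5 kcal/mol. Taking the 257 counted steps of the class together, a median shift of +2.8 kcal/mol is found, and a span of +2.0 kcal/mol to +3.4 kcal/mol for eight of ten; this step belongs to those counted and lies within that span. If a further step of this class is in question, the barrier in the gas phase plus 2.8 kcal/mol serves as the estimate of the one in the conductor-like model of acetonitrile; that estimate has a margin of 0.8 kcal/mol, the span's greatest distance from the median; no error of a continuum model is in that margin, only the spread of the shift. On the present step 13.0 kcal/mol plus 2.8 kcal/mol comes out at 15.8 kcal/mol, while the conductor-like model of acetonitrile gives 15.5 kcal/mol; the gap, 0.3 kcal/mol, lies inside the margin; had nothing been added, 2.5 kcal/mol would lie between the two.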